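`FC(F)(F)c1ccc([C:7]#[C:8][CH2:1][O:5][CH:9]=[CH2:4])cc1`

On C7 sits a benzene ring bearing a trifluoromethyl group, and C7 is triply bonded to C8. C8 carries the methylene carbon C1, C1 is bonded to O5, and O5 carries the vinyl group made of C9 and the terminal carbon C4. The step as drawn is `FC(F)(F)c1ccc([C:7]#[C:8][CH2:1][O:5][CH:9]=[CH2:4])cc1>>FC(F)(F)c1ccc([C:7]([CH2:4][CH:9]=[O:5])=[C:8]=[CH2:1])cc1`.

As drawn, from left to right, this step is a propargyl Claisen-type [3,3]-sigmatropic rearrangement to an allene.

Reading across the drawing, C4-C7 forms and O5-C1 breaks. C9-O5 gains double-bond character, C4-C9 drops to a single bond, C7-C8 drops from a triple to a double bond, and C1-C8 gains double-bond character. On the right, C4 is a methylene carbon that joins C7 to the aldehyde carbon C9, and C7 still carries the ring.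

From these structures one would expect no intermediate. The forecaster reasoned that the electrons would reorganise through one cyclic transition state, and it expected a single stage. The barrier should come from stretching O5-C1 and from bending the linear carbon C7 toward C4. The forecaster reasoned that the aryl group on C7 would stabilise the developing allene, and that the trifluoromethyl group would lower the barrier somewhat. The forecaster argued that O5-C1 would change before C4-C7, because the oxygen would be becoming a carbonyl while C7 would still have to bend. The transition state should be central, with both bonds partial at that point.

Now to the calculation. For its energies, unless something else is named, barriers are counted from the minimum at the reactant end of the path and given in electronic energy, in the gas phase, at B3LYP-D3(BJ)/def2-SVP. By bond order is meant the Wiberg bond order in the IAO basis, by charge the IAO charge.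

How many stages does the path have? The blind forecast that the path would run in one stage holds: the path has a single stage.

The two bonds to watch on the climb are C4-C7 and O5-C1. Once 25% of the stretch of the path in which the bonds change lies behind, the electronic energy at B3LYP-D3(BJ)/def2-SVP in the gas phase has come to 24.8 kcal/mol above the minimum at the reactant end of the path; C4-C7 measures 2.38 Å (bond order 0.16), O5-C1 measures 1.68 Å (0.69).

Where does the transition state lie? The transition state lies at 39% of the stretch of the path in which the bonds change.

How high is that saddle point? The calculation gives a barrier of 32.9 kcal/mol in electronic energy above the minimum at the reactant end of the path at ωB97M-V/def2-TZVP//B3LYP-D3(BJ)/def2-SVP in the gas phase. Beside it stands a barrier of 28.2 kcal/mol in electronic energy above the minimum at the reactant end of the path at B3LYP-D3(BJ)/def2-SVP in the gas phase. The blind forecast of 29.0 kcal/mol for the barrier in electronic energy above the minimum at the reactant end of the path at B3LYP-D3(BJ)/def2-SVP in the gas phase lies 0.8 kcal/mol over the calculated value and counts as a hit.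

The blind forecast that the transition state would be central holds: at the transition state the two forming and breaking bonds stand, on average, at 41% of their change in bond order; under 40% counts as early and over 60% as late, so it is central; the per cent of the stretch measures something else, the place on the way.

Do C4-C7 and O5-C1 change together or one after the other? The blind forecast that O5-C1 would change before C4-C7 along the path has the numbers leaning in its favour: the bond orders put O5-C1 ahead, though not by enough on every measure for a firm call.

Past the saddle point, the same two bonds, C4-C7 and O5-C1, come up again. Once 76% of the stretch of the path in which the bonds change lies behind, the electronic energy at B3LYP-D3(BJ)/def2-SVP in the gas phase has come to 9.8 kcal/mol above the minimum at the reactant end of the path; C4-C7 measures 1.78 Å (bond order 0.79), O5-C1 measures 2.21 Å (0.10). The point at 76% of that stretch is not the path's end: its energy stands 31.1 kcal/mol above the minimum at the product end of the path. The step shows a reaction energy that comes to -21.3 kcal/mol in electronic energy between the minima at the two ends of the path at B3LYP-D3(BJ)/def2-SVP in the gas phase.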